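Take this reaction, and keep the labels in view: `CC(=O)[N-:9][N+:1](C)=[CH2:4].OC[C:7]#[CH:6]>>CC(=O)[N:9]1[N:1](C)[CH2:4][CH:6]=[C:7]1CO`. The step drawn here, read from left to right, is a 1,3-dipolar cycloaddition of an azomethine imine to an alkyne.

Which bonds have to be made, and which broken? Two bonds form: C4-C6 and N9-C7. Is any bond lost outright? None is: C4-N1 drops to a single bond, and C6-C7, a triple bond on the left, is a double bond on the right. Now meet the molecules. What is the first partner? You have `[CH2:4]=[N+:1](C)[N-:9]C(C)=O`, a neutral molecule with two formal charges: N1 is positive and N9 is negative. N1 bears a methyl group and is double-bonded to C4, a methylene end with two hydrogens, while N9 bears an acetyl group. The second partner is `[CH:6]#[C:7]CO`, a terminal alkyne: C6 carries one hydrogen, and C7 carries a hydroxymethyl group. And the right-hand side? You find one molecule, `CC(=O)[N:9]1[C:7](CO)=[CH:6][CH2:4][N:1]1C`, with no formal charges and a five-membered ring of N9, N1, C4, C6 and C7. Which end meets which? The methylene carbon C4 meets the hydrogen-bearing C6, and the acetyl-bearing N9 meets the hydroxymethyl-bearing C7.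

All energies are electronic energies in the gas phase; by reaction energy is meant the difference between the separate, relaxed molecules of the two sides; only the level of the energy changes: the geometries are those of B3LYP-D3(BJ)/def2-SVP. From M06-2X/def2-TZVP to ωB97M-V/def2-TZVP this step's reaction energy goes from -65.9 kcal/mol to -68.9 kcal/mol: a shift of -3.0 kcal/mol. For this class (137 counted steps), the shift has a median of -3.2 kcal/mol, eight of ten from -4.0 kcal/mol to -2.5 kcal/mol; among those counted, this step lies inside that span. With a further step of this class in hand, the reaction energy at ωB97M-V/def2-TZVP is estimated as the one at M06-2X/def2-TZVP less 3.2 kcal/mol, allowing 0.8 kcal/mol (how far the span above reaches from its median); it is the shift's spread that the margin measures: how near either level comes to the true value is another matter. Worked on this step, -65.9 kcal/mol less 3.2 kcal/mol makes -69.1 kcal/mol; the value computed at ωB97M-V/def2-TZVP is -68.9 kcal/mol, 0.2 kcal/mol away, inside the margin.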